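A: Start from the reactant, `C[CH:7](C)[CH2:8][O:6][NH2:4]`. C7 carries two methyl groups and one hydrogen and is bonded to the methylene carbon C8. C8 is bonded to O6, O6 to N4, and N4 bears two hydrogens, among them H4.
B: And the products?
A: Propane, `CCC`, and a three-atom fragment, `[H]/[N:4]=[O+:6]/[CH2-:8]`, drawn with a positive formal charge on O6 and a negative one on C8. With labels the step is `C[CH:7](C)[CH2:8][O:6][NH2:4]>>[H]/[N:4]=[O+:6]/[CH2-:8].C[CH2:7]C`.
B: Then three bonds are redrawn. C7-C8 breaks, N4-H4 breaks, and C7-H4 forms.
A: Yes. The reacting atoms C7, C8, O6, N4 and H4 make a ring of five at the transition state.
B: What would one say from the structures alone?
A: A forecaster reasoned that the two methyl groups on C7 should ease the stretching of the carbon-carbon bond, but that they would do nothing for the hydrogen transfer. It thought the bond from nitrogen to hydrogen strong, and it expected N4 to keep H4 for a long time. The forecaster pictured the carbon-carbon bond lengthening first, with the hydrogen expected to swing across only afterwards. It expected the motion to be staged in that way across a single saddle.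
B: And the position of the saddle?
A: The forecaster reasoned that the step should be steeply uphill, so it expected a late transition state like the separated fragments. It also expected a very costly climb, since two bonds would be given up for a poor return.
B: Then let us walk the path. Which conventions apply?
A: For the energies, energies are given in electronic energy at B3LYP-D3(BJ)/def2-SVP in the gas phase, unless something else is named, and a barrier is counted from the minimum at the reactant end of the path. For the bonds, the bond orders are of Wiberg's kind, in the IAO basis.
B: Where do the three bonds stand at the start of the stretch?
A: The calculation gives a point there: at 2% of the stretch of the path in which the bonds change the electronic energy at B3LYP-D3(BJ)/def2-SVP in the gas phase is 28.6 kcal/mol above the minimum at the reactant end of the path, with C7-H4 at 2.05 Å (bond order 0.02), C7-C8 at 1.85 Å (0.89), N4-H4 at 1.02 Å (0.89).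
B: Next I would ask how high the top is.
A: The calculation gives a barrier of 82.3 kcal/mol in electronic energy above the minimum at the reactant end of the path at B3LYP-D3(BJ)/def2-SVP in the gas phase. On the same geometry it gives a barrier of 89.7 kcal/mol in electronic energy above the minimum at the reactant end of the path at ωB97M-V/def2-TZVP//B3LYP-D3(BJ)/def2-SVP in the gas phase.
B: And the verdict on the height?
A: On the height, the blind forecast of 78.0 kcal/mol for the barrier in electronic energy above the minimum at the reactant end of the path at B3LYP-D3(BJ)/def2-SVP in the gas phase came out 4.3 kcal/mol too low.
B: Where along the stretch is that top?
A: According to the calculation, the transition state lies at 62% of the stretch of the path in which the bonds change. On the position, the blind forecast that the transition state would be late does not hold: judged by how far the bond changes have come, the transition state is central.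
B: Now look past the top. Where is H4, and what remains between the two carbons?
A: Beyond the saddle the calculation shows this: at 76% of the stretch of the path in which the bonds change the electronic energy at B3LYP-D3(BJ)/def2-SVP in the gas phase is 73.6 kcal/mol above the minimum at the reactant end of the path, with C7-H4 at 1.11 Å (bond order 0.79), C7-C8 at 2.56 Å (0.09), N4-H4 at 1.65 Å (0.14).
B: Does the path show separate stages?
A: On the shape, the blind forecast that the path would run in two stages does not hold: the path runs in one stage.
B: And the sequence of carbon-carbon cleavage and hydrogen arrival?
A: By the calculation, C7-C8 reaches half of its change at 56% of the stretch of the path in which the bonds change, and C7-H4 reaches half of its change at 62% of that stretch.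
B: What does that leave for the sequence?
A: On the sequence, the blind forecast that C7-C8 would change before C7-H4 along the path has the numbers leaning for it: they put C7-C8 ahead, though not by enough on every measure for a firm call.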